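In `C/[N:4]=[CH:8]\N.O/[CH:3]=[CH:6]\[NH2:9]>>[H]/[N:9]=[CH:6]/[CH:3](O)[CH:8](N)[NH:4]C`, a methyl group sits on N4 and an amino group on C8, the two ends of the carbon-nitrogen double bond of one molecule. In the other molecule a hydroxyl group sits on C3 and an amino group on C6, the two ends of its carbon-carbon double bond; the nitrogen of that amino group is N9, and H9 is one of its two hydrogens. A carbon-carbon bond forms, a hydrogen-nitrogen bond forms, a hydrogen-nitrogen bond breaks, a carbon-nitrogen single bond becomes a double bond, a carbon-carbon double bond becomes a single bond and a carbon-nitrogen double bond becomes a single bond: this step and the other members of its class, steps that start from two molecules, taken from a public data set and computed anew, share this pattern of bonds. The class takes in which changing bonds share an atom and leaves out all else in a structure; in size the members go up to 10 non-hydrogen atoms.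

Where do the two molecules join? C8-C3 forms, and this new carbon-carbon bond links the carbon bearing the hydroxyl group to the carbon bearing the amino group.

Where does the hydrogen go? N9-H9 breaks and N4-H9 forms, and N4 now bears the former H9 beside its methyl group.

What becomes of the double bonds? C3-C6 drops to a single bond and C8-N4 drops to a single bond, while N9-C6 rises to a double bond. C3 and C8 now each have four single bonds, and N9, with one hydrogen left, is the nitrogen of a new carbon-nitrogen double bond.

How large is the ring of reacting atoms at the saddle point? There C8, C3, C6, N9, H9 and N4 form a ring of six atoms.

Electronic energies in the gas phase, barriers from the separated molecules; both levels on geometries from B3LYP-D3(BJ)/def2-SVP. From B3LYP/def2-SVP to B3LYP-D3(BJ)/def2-SVP this step's barrier goes from 20.3 kcal/mol to 12.9 kcal/mol: by -7.4 kcal/mol. Among the 34 steps of its class computed alike the median move is -7.0 kcal/mol; between -7.8 kcal/mol and -5.3 kcal/mol lie eight of ten: this step lies inside that span. The barrier at B3LYP-D3(BJ)/def2-SVP of a next step computed alike is estimated by its barrier at B3LYP/def2-SVP with the class's median added, give or take 1.7 kcal/mol: in the class itself that held for eight of ten or more of the steps. This step's own barriers, 20.3 kcal/mol at B3LYP/def2-SVP and 12.9 kcal/mol at B3LYP-D3(BJ)/def2-SVP, differ by 7.4 kcal/mol; with the median added the sum reads 13.3 kcal/mol and misses by 0.4 kcal/mol: within the allowance. This step is one of the 34 steps counted.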